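Methyl and trifluoromethyl groups sit on reacting atoms in `C[c:3]1[cH:9][cH:7]c(=O)o[cH:4]1.FC(F)(F)[C:8]#[CH:5]>>C[C:3]1=[CH:9][C@@H:7]2C(=O)O[C@H:4]1[CH:5]=[C:8]2C(F)(F)F`. As drawn, from left to right, this step is a Diels-Alder reaction of a 2-pyrone with an alkyne.

The pyrone ring holds a single oxygen atom, and a carbonyl group stands on the carbon bonded to that ring oxygen. Four of its ring carbons react: C4, C3, C9 and C7, in that sequence around the ring. C4 bears a hydrogen and is bonded to the ring oxygen. C3 bears the methyl group. C9 bears a hydrogen. C7 also bears a hydrogen and is bonded to the carbonyl carbon. In the alkyne, C8 bears the trifluoromethyl group, C5 bears a hydrogen, and C8-C5 is the triple bond.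

Two bonds form. C7-C8 joins the ring carbon beside the carbonyl group to the alkyne carbon with the trifluoromethyl group. C4-C5 joins the ring carbon beside the ring oxygen to the alkyne carbon with the hydrogen. Written with alternating bonds, the pyrone has double bonds at C7-C9 and C3-C4 and a single bond at C9-C3. C7-C9 drops to a single bond, C3-C4 drops to a single bond, and C9-C3 rises to a double bond. C8-C5 drops from a triple to a double bond.

The product is bicyclic. A new six-membered all-carbon ring runs through C7, C8, C5, C4, C3 and C9, and the carbonyl carbon and the ring oxygen now form a bridge between C7 and C4.

Counted from the separated molecules; in this class two molecules meet at the saddle point; all at B3LYP-D3(BJ)/def2-SVP in the gas phase, the geometries and harmonic frequencies too. Zero-point energy is what a molecule's vibrations keep at absolute zero; a barrier takes in its change from starting point to saddle point. In electronic energy 15.5 kcal/mol, with zero-point energy 16.0 kcal/mol: this reaction's correction comes to +0.5 kcal/mol. Over 157 counted reactions of the class: a median of +0.7 kcal/mol, +0.5 kcal/mol to +1.0 kcal/mol for four in five. For a further reaction of the class: its electronic barrier plus 0.7 kcal/mol, margin 0.3 kcal/mol: enough in at least four of five counted reactions. Here: 16.2 kcal/mol by the sum, 16.0 kcal/mol by the calculation: 0.2 kcal/mol apart, inside the margin.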